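Every bond survives the step, and start and end carry the same atoms in the same order of connection; only the arrangement about a single bond alters. The molecules are `c1[c:4](cc(Cl)c(c1Cl)-c1cc2c(n(c1=O)C)nc(N1CCN(C3CCN(CC3)C)CC1)nc2)[NH:1][C:6](=[O:5])[C:3](C)(C)C`, compound P, and `[O:7]=C(C[NH:14][C@@H]([C:11](=[O:13])[NH:9][c:10]1scc([n:12]1)-c1c(C)n(c(C)c1)C)N)O`, compound Q. The step, each time, is a rotation about the bond from carbon to nitrogen in an N-aryl amide. In both drawings the moving nitrogen carries a hydrogen, a ring carbon and a carbonyl carbon, and that shared unit is the whole of the likeness. A neural network potential named OrbMol v2 gave geometries and energies.

At the axis the drawings differ on both flanks. In compound P, N1 sits on C4 of a benzene ring whose chlorine atoms lie beyond the ring neighbours of C4, and C6 carries C3, a quaternary carbon with three methyl groups. In compound Q, N9 sits on C10 of a thiazole ring, between its sulfur and N12, and C11 carries a carbon bearing an amino group and a nitrogen with H14; that nitrogen leads through a methylene group to the carboxylic acid holding O7. H9, O7, H14 and N12 are the atoms to follow in compound Q.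

Compound P comes first. The side of O5 of compound P is held by C4 in the form it leaves and by H1 in the form it reaches. At the transition state C6-N1 of compound P comes to 1.46 Å; it is 1.37 Å in the form it leaves and 1.38 Å in the form it reaches. The group joined through C4-N1 of compound P turns as well. C6-C3 of compound P turns as well on the way.

Compound Q comes next. C10 and H9 of compound Q trade places: C10 is on the side of O13 in the form it leaves, H9 in the form it reaches. C11-N9 of compound Q is 1.36 Å in the form it leaves, 1.45 Å at the saddle and 1.38 Å in the form it reaches. H9···O7 of compound Q goes from 2.2 Å in the form it leaves to 4.0 Å in the transition state and to 5.3 Å in the form it reaches. H14···N12 of compound Q reads 2.3 Å in the transition structure, against 4.3 Å in the form it leaves and 2.1 Å in the form it reaches. The group joined through C10-N9 of compound Q turns as well.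

The potential was built to copy ωB97M-V in def2-TZVPD. Which of the two has the higher barrier? The zero is the starting form, in gas-phase electronic energy. The computation gives a climb of 14.3 kcal/mol to the saddle point for compound P and a saddle point 19.4 kcal/mol above the start for compound Q. A single starting conformer stands behind each barrier. Counted from the start, the final form of compound P is 6.7 kcal/mol higher. The end of compound Q lies 4.4 kcal/mol above the start. Compound Q has the higher barrier, 5.1 kcal/mol above that of compound P. Compound Q carries a methylated pyrrole on its thiazole, and compound P a fused bicyclic core with piperazine and piperidine rings. These molecules differ in more than the groups beside the axis. Each path above runs through the saddle point named for it. A single way over the top was found per molecule, and others may exist.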